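The reactants `C=C/[CH:5]=[CH:7]\[CH:3]=[CH:1]/[CH2:2]c1ccc(Cl)cc1` and `C=C/[CH:5]=[CH:7]\[CH:3]=[CH:1]/[CH2:2]C(F)(F)F` share one chain of three double bonds. At one end of that chain stands C2, a methylene carbon that carries H2 and the group that varies: a 4-chlorophenyl group in one member, a trifluoromethyl group in the other. At the other end of the reacting stretch stands C5, which carries a vinyl group and nothing that differs between the members.

Which bonds change can be read from the drawn product. H2-C5 forms and H2-C2 breaks. C2-C1 and C3-C7 each rise to a double bond, while C1-C3 and C7-C5 each drop to a single bond. The varied group therefore sits directly on an atom that loses a bond.

What should a group on C2 do to the barrier? The forecaster reasoned that C2 would turn from a tetrahedral methylene into a trigonal, partly radical-like centre, and that any group on it would feel the transition state directly. The forecaster expected the aryl ring to stabilise that delocalised carbon in the way it would stabilise a benzylic radical or cation. The forecaster reasoned that the trifluoromethyl group would have no pi system to share with C2 and that its electron-withdrawing character would mildly destabilise that carbon. The forecaster concluded that the 4-chlorophenyl member should have the clearly lower barrier, and it guessed a size for the gap.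

Barriers are counted from the reactant at its lowest located minimum; unless something else is named they are given in electronic energy, in the gas phase, at ωB97M-V/def2-TZVP//B3LYP-D3(BJ)/def2-SVP. On the order of the two members: the blind forecast that the 4-chlorophenyl member would have the lower barrier holds: the barrier in electronic energy above the reactant at its lowest located minimum at ωB97M-V/def2-TZVP//B3LYP-D3(BJ)/def2-SVP in the gas phase for the 4-chlorophenyl member, 39.0 kcal/mol, is lower than that for the trifluoromethyl member, 42.6 kcal/mol. The blind forecast of 4.0 kcal/mol for the gap by which the 4-chlorophenyl member would lie below the other, both barriers taken in electronic energy above the reactant at its lowest located minimum at ωB97M-V/def2-TZVP//B3LYP-D3(BJ)/def2-SVP in the gas phase, came out 0.4 kcal/mol too large, which counts as a hit.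

From one member to the other, the barrier in electronic energy above the reactant at its lowest located minimum at ωB97M-V/def2-TZVP//B3LYP-D3(BJ)/def2-SVP in the gas phase of the 4-chlorophenyl member lies 3.6 kcal/mol below that of the trifluoromethyl member.

The next place to look is the transition state, starting at the carbon that carries the group. The bond orders are of Wiberg's kind, in the IAO basis, at B3LYP-D3(BJ)/def2-SVP. For H2-C2 and its partner H2-C5, the two members are about the same in the mean share of their change in bond order that the two forming and breaking bonds have made, the share of its change in bond order that H2-C5 has made, the share of its change in bond order that H2-C2 has made and the synchronicity, all at the transition state. At the transition state of the trifluoromethyl member, H2-C2 and H2-C5 are about equally far along. Along the path, the transition state is central in both members.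

And where does the step end? The reaction energy in electronic energy between the separate, relaxed molecules of the two sides at ωB97M-V/def2-TZVP//B3LYP-D3(BJ)/def2-SVP in the gas phase for the 4-chlorophenyl member, 0.6 kcal/mol, is lower than that for the trifluoromethyl member, 5.5 kcal/mol.

One further pair of barriers remains: the barrier in electronic energy above the reactant at its lowest located minimum at B3LYP-D3(BJ)/def2-SVP in the gas phase for the 4-chlorophenyl member, 35.9 kcal/mol, is lower than that for the trifluoromethyl member, 40.3 kcal/mol.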